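At the reactant end of the path every bond stands as drawn in the reactant, and the step as a whole reads `COC(=O)OC[C@@:5]1([Cl:6])[N:9]=[N:7]1>>COC(=O)OC[C:5][Cl:6].[N:9]#[N:7]`. As drawn, from left to right, this step is a loss of dinitrogen from a diazirine to a carbene. The reactant, `COC(=O)OC[C:5]1([Cl:6])[N:9]=[N:7]1`, holds a three-membered ring of one carbon and two nitrogens. Inside that ring C5 is joined to N7 and to N9, and N9-N7 is drawn as a double bond. Outside the ring C5 carries two groups. Cl6 sits directly on C5, and the second neighbour is a methylene carbon, with two hydrogens and no label. That methylene carbon is bonded to an oxygen, and this oxygen leads on to a carbonyl carbon. The carbonyl carbon bears its doubly bonded oxygen and a second singly bonded oxygen, which ends in a methyl group. Read as a whole, the substituent is a methyl carbonate group attached through a methylene link. C5 therefore has four neighbours and carries no hydrogen. The nearest oxygen stands one carbon away from C5, and the carbonyl carbon stands three bonds away from it. N7 and N9 carry no substituent at all: each is bonded to C5 and to the other nitrogen, and to nothing else. Every atom in the drawing is formally neutral.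

Going from left to right, C5-N9 breaks and C5-N7 breaks. These are two bonds to the same carbon, and with both gone the ring is open. N7 and N9 leave as one molecule, dinitrogen, `[N:9]#[N:7]`, in which N9-N7 is drawn as a triple bond. The carbene `COC(=O)OC[C:5][Cl:6]` keeps C5, now drawn with two neighbours: Cl6 and the methylene carbon. C5-Cl6 is drawn as a single bond on both sides of the reaction. The methyl carbonate group appears on both sides with the same connections. One molecule thus gives two, and no pair of atoms that stands apart in the reactant becomes bonded in the products. Every atom of the reactant other than N7 and N9 stays in the carbene, and C5 is the common end of both breaking bonds.

Counted from the minimum at the reactant end of the path, the energies are electronic, at B3LYP-D3(BJ)/def2-SVP in the gas phase; how far a bond has come is measured by the share made of its change in Wiberg bond order from end to end of the path. The step has a barrier of 31.7 kcal/mol and a reaction energy of +8.2 kcal/mol. At the saddle point C5-N9 measures 2.05 Å (bond order 0.49) and C5-N7 measures 1.76 Å (bond order 0.63). The 54 steps of its class, computed alike, have a median of 37% for how far the two breaking bonds have come at the saddle point, and eight of ten lie between 31% and 42%; here it is 42% on the mean: this step lies at the upper edge of that span, within a point of its end. Halved at the median of their reaction energies, +2.2 kcal/mol, these steps show a median of 35% at the saddle points of the half with the lower reaction energies and of 41% in the other half: in this class the bonds have come less far at the saddle points of the steps with the lower reaction energies; this step is of the half with the higher reaction energies. Three classes computed alike, in the order of their median reaction energies, each with that median and with the median of how far the bonds have come at its saddle points: an uncatalysed four-centre hydrosilylation of a carbonyl group, 44 steps: -36.5 kcal/mol, 42%; an uncatalysed four-centre hydrosilylation of carbon dioxide, 39 steps: -12.1 kcal/mol, 49%; this step's class, 54 steps: +2.2 kcal/mol, 37%. Eight of ten or more of the steps of this step's class keep within 6 points of its median; allow for as much on a next step of the class; less far the lower that next step's reaction energy. At the more reliable ωB97M-V/def2-TZVP the median reaction energy for this step's class would be about -3 kcal/mol in place of +2.2 kcal/mol, so over half of the steps counted for it are downhill, not uphill.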